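`[Rh+2:6]<-1<-2<-3<-4(<-[n:5]5c(ncc(c5O)-c5nn[nH]n5)-c5[cH:1]cccc5)([O:4]C(C(C)(C)C)=[O:2])<-[c]5(C)[c]4(C)[c]3([c-]2([c]51C)C)C`

Next to the metal sit a carbon ring held side-on, the ring nitrogen N5 of a pyrimidine, and the carboxylate oxygen O4. The whole step reads as follows. `[Rh+2:6]<-1<-2<-3<-4(<-[n:5]5c(ncc(c5O)-c5nn[nH]n5)-c5[cH:1]cccc5)([O:4]C(C(C)(C)C)=[O:2])<-[c]5(C)[c]4(C)[c]3([c-]2([c]51C)C)C>>[Rh+2:6]<-1<-2<-3<-4<-5(<-[c-]6([c]1([c]4(C)[c]3(C)[c]62C)C)C)([c:1]1ccccc1-c1ncc(-c2nn[nH]n2)c([n:5]15)O)<-[O:4]=C(C(C)(C)C)[OH:2]` At the start Rh6 bears pentamethylcyclopentadienyl and pivalate. The source of both energies and geometries is OrbMol v2, a neural network potential.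

The pyrimidine carries three further groups: a hydroxyl on the carbon beside N5, a tetrazole ring on the carbon after that, and a phenyl ring on the carbon between the two ring nitrogens. C1 is an ortho carbon of that phenyl ring, and it bears H1. The carboxylate has a tertiary butyl group on its central carbon, and O2 is its unattached oxygen. What happens here is a carbon-hydrogen cleavage at rhodium in which a bound carboxylate takes the hydrogen. In the drawing Rh6-C1 and H1-O2 form while C1-H1 breaks.

At the end the metal sits in a five-membered ring made of Rh6, C1, the phenyl carbon joined to the pyrimidine, the pyrimidine carbon joined to the phenyl ring, and N5. The carboxylate has become a neutral acid, held through O4, with O2 now its hydroxyl oxygen. The carbon ring, N5 and O4 stay on the metal throughout, and the tetrazole ring and the hydroxyl group take part in none of the bond changes.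

The drawing leaves the arrangement in space open. Does C1 already lie within reach of the metal? At the start C1 is within reach of Rh6, a contact that is not drawn. Does the carboxylate enter the step with one oxygen on the metal, or with both? Opening the carboxylate chelate comes before this step and is not in the barrier. How far has the hydrogen travelled at the transition state, and how does the metal hold O4 meanwhile?

The three changing bonds come first. Rh6-C1 is 2.59 Å before the step, 2.23 Å at the saddle and 2.04 Å after the step. C1-H1 runs from 1.10 Å before the step to 1.32 Å at the saddle. H1-O2 runs from 1.34 Å at the transition state to 0.98 Å after the step. At the saddle point the angle C1-H1-O2 comes to 163°. At the transition state Rh6-O4 stands at 2.09 Å; it is 2.04 Å before the step and 2.16 Å after the step. The angles at the metal complete the picture. The angle O4-Rh6-C1 is 101° at the transition state, and the angle N5-Rh6-C1 goes from 76° at the transition state to 78° after the step.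

The energies rest on a stated footing. OrbMol v2 approximates ωB97M-V/def2-TZVPD, and a small network trained at this level on similar steps corrected the electronic energies. Zero-point energy is missing from the electronic energies, and a hydrogen moves in this step. The whole carries one positive charge in all, with no counterion. The scale is gas-phase electronic energy, from the starting minimum. The step carries a 7.2 kcal/mol barrier. The path started from a single starting conformer. The second minimum sits 9.1 kcal/mol below the first, which leaves 16.3 kcal/mol for the reverse step. This is a single step of the cycle, from a complex treated as formed.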